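At the reactant end of the path, before any bond has started to change, there is one molecule: `O=[C:7]1[CH2:2][C@@H:6](c2cccc(C(F)(F)F)c2)[O:9]1`. The step as drawn runs `O=[C:7]1[CH2:2][C@@H:6](c2cccc(C(F)(F)F)c2)[O:9]1>>O=[C:7]=[CH2:2].FC(F)(F)c1cccc([CH:6]=[O:9])c1`. The step drawn here, read from left to right, is a [2+2] cycloreversion of a beta-lactone to a ketene and a carbonyl compound.

What does the starting molecule look like? Its ring has four members, C7, C2, C6 and O9, joined in that order, and O9 is bonded back to C7. C7 is the carbonyl carbon of the lactone and bears an unlabelled oxygen through a double bond outside the ring. O9 is the ring oxygen, so C7 and O9 make up the ester link of the ring. The molecule is neutral and carries no formal charges.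

Which groups sit on the reacting atoms? C2 is a methylene carbon: it bears two hydrogens and stands next to the carbonyl carbon C7. C6 bears one hydrogen and an aryl ring, and it is the stereocentre of the molecule as drawn. That aryl ring is a phenyl ring with a trifluoromethyl group meta to its link to C6. So the trifluoromethyl group sits on the aryl ring, and none of the reacting atoms bears it directly. O9 carries nothing beyond its two ring bonds, and C7 nothing beyond its ring bonds and the carbonyl oxygen.

Which bonds change? Two bonds break: C2-C6 and O9-C7, the two ring bonds that lie opposite each other. The remaining two ring bonds stay in place: C2-C7 rises to a double bond, and C6-O9 rises to a double bond. Between atoms that start out unconnected, no bond appears.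

What comes away from the ring? C2 and C7 leave as ketene, `[CH2:2]=[C:7]=O`, with the carbonyl oxygen still on C7 and both hydrogens still on C2, now a methylene end. C6 and O9 leave as the aldehyde group of `[O:9]=[CH:6]c1cccc(C(F)(F)F)c1`. There C6 keeps its hydrogen and its aryl ring, O9 is the carbonyl oxygen, and the trifluoromethyl group stays meta to the aldehyde carbon. C6 is no longer a stereocentre in this product. Every atom of the lactone is found again in these two molecules, and one molecule has become two.

At B3LYP-D3(BJ)/def2-SVP in the gas phase: electronic energies, counted from the minimum at the reactant end of the path; a bond's progress is the share made of its change in Wiberg bond order between the path's two ends. The barrier comes to 46.7 kcal/mol, the reaction energy to +21.0 kcal/mol. At the saddle point C2-C6 measures 2.41 Å (bond order 0.32) and O9-C7 measures 1.61 Å (bond order 0.61).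

At the saddle point the two breaking bonds have come 55% of their way on the mean; its class, 143 steps computed alike, has a median of 62%, with eight of ten from 55% to 68%: this step lies at the lower edge of that span, within a point of its end. Cut in two at their median reaction energy, +25.4 kcal/mol, these steps part so: the less uphill half has its saddle points at a median of 57%, the other half at 65%: in this class the bonds have come less far at the saddle points of the less uphill steps; this step is of the less uphill half. Three classes, computed alike and ordered by their median reaction energies, each with that median and, behind it, the median of how far the bonds have come at its saddle points: 222 steps of the kind a diimide reduction of an alkene: -71.4 kcal/mol, 21%; 68 steps of the kind a [2+2] cycloaddition of two ketenes to a cyclobutane-1,3-dione: -27.8 kcal/mol, 39%; this step's own class, 143 steps: +25.4 kcal/mol, 62%. On a next step of this step's class allow for 7 points to either side of the class's median: eight of ten or more of its steps lie within that; less far the less uphill that next step is. B3LYP-D3(BJ)/def2-SVP puts this step's barrier too low: on the same geometries ωB97M-V/def2-TZVP gives 53.9 kcal/mol.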